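`C=[C:2](C)[C:5](=O)O.C[NH:8]N`

To make: H8-C2 and N8-C5; to break: N8-H8 and C5-C2; the reaction as drawn is `C=[C:2](C)[C:5](=O)O.C[NH:8]N>>C[N:8](N)[C:5](=O)O.C=[CH:2]C`. What changes in this step is this: a carbon-hydrogen bond forms, a carbon-nitrogen bond forms, a carbon-carbon bond breaks and a hydrogen-nitrogen bond breaks; the class of this step holds steps that start from two molecules, taken from a public data set and computed anew, that share one pattern of such changes with it. The sorting looks at the changing bonds and at which of them share an atom, at nothing beyond in the molecules; the members hold up to 10 non-hydrogen atoms. One reactant is methacrylic acid, `C=[C:2](C)[C:5](=O)O`. Its C2 is the inner alkene carbon, with a double bond to a methylene end, a single bond to a methyl group and a single bond to C5. C5 is the carboxylic acid carbon, and it carries a carbonyl oxygen and a hydroxyl group besides. The other reactant is methylhydrazine, `C[NH:8]N`. Its N8 is the nitrogen with the methyl group, and it also carries an amino group and H8. C5 and H8 trade partners: C5 passes from C2 to N8, H8 from N8 to C2. At the saddle point the reacting atoms C2, C5, N8 and H8 form a ring of four atoms. N8-C5 is the new bond in `C[N:8](N)[C:5](=O)O`, where N8 now bears a methyl group, an amino group and the carboxylic acid group. H8-C2 is the new bond in propene, `C=[CH:2]C`, where C2 now bears the former H8 in place of the acid group. The two barriers told here count from the separated molecules; in this class two molecules meet at the saddle point; all at B3LYP-D3(BJ)/def2-SVP in the gas phase, the geometries and harmonic frequencies too. The zero-point energy is the vibrational energy left at absolute zero; the saddle point's share less the starting point's is added to the electronic barrier. For this step the calculation gives 57.6 kcal/mol in electronic energy and 55.1 kcal/mol with zero-point energy: its correction is -2.5 kcal/mol. In the 88 steps counted for this class the median correction is -1.9 kcal/mol, four in five from -2.9 kcal/mol to -0.5 kcal/mol; this step's correction lies inside that range. For a further step of the class: its electronic barrier less 1.9 kcal/mol, margin 1.4 kcal/mol: enough in at least four of five counted steps. For this step the median correction gives 55.7 kcal/mol, the computed barrier 55.1 kcal/mol: a gap of 0.6 kcal/mol, inside the margin. B3LYP-D3(BJ)/def2-SVP puts this step's electronic barrier too low: on the same geometries ωB97M-V/def2-TZVP gives 64.9 kcal/mol.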